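`O=[C:9]1[CH:8]=[C:7](c2ccncc2)[C@@H:2]1F>>O=[C:9]=[CH:8]/[C:7](c1ccncc1)=[CH:2]\F`

`O=[C:9]1[CH:8]=[C:7](Br)[C@@H:2]1F>>O=[C:9]=[CH:8]/[C:7](Br)=[CH:2]\F`

The two reactions shown share their class: either one, taken from left to right as drawn, is an electrocyclic ring opening of a cyclobutenone to a vinylketene.

The 4-pyridyl member and the bromo member share their reacting atoms and the labels on them. The left-hand side of each is a four-membered ring. In that ring, C9 carries the carbonyl oxygen, C8 is double-bonded to C7, and C2, which bears a fluorine atom and a hydrogen atom, is bonded to both C7 and C9. The right-hand side of each is an open chain running from oxygen through C9, C8, C7 and C2 to fluorine, with C9 as the central carbon of the ketene. C9-C2 breaks, and the ring is gone. No bond forms between atoms that are unbonded on the left-hand side. C9-C8 rises to a double bond, C7-C2 rises to a double bond, and C8-C7 drops to a single bond. The one group that is changed stands on C7: the 4-pyridyl member has a pyridine ring there, joined through the carbon atom opposite its nitrogen, and the bromo member has a bromine atom. On both sides of each reaction the group sits on C7, itself an atom whose bonds change, one bond from C2 and C8 and two bonds from C9.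

The four numbers rest on the structures optimised in the gas phase; either member's reaction energy is a difference between the reactant and the product, each at its lowest located minimum: right-hand side less left-hand side; the four reaction energies are electronic energies, computed at B3LYP-D3(BJ)/def2-SVP; which member has the lower, that is the more negative, reaction energy is said only for differences above 1.0 kcal/mol.

Taken in the gas phase, the reaction energy is -3.7 kcal/mol in the 4-pyridyl member's case and -5.7 kcal/mol in the bromo member's: the bromo member is lower in reaction energy by 2.0 kcal/mol.

In a conductor-like polarizable continuum model of acetonitrile, -1.1 kcal/mol is computed as the reaction energy of the 4-pyridyl member, -3.2 kcal/mol as that of the bromo member; the difference comes to 2.1 kcal/mol, and the lower value belongs to the bromo member.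

The bromo member's reaction energy less the 4-pyridyl member's equals the energy of an exchange on paper, in which the bromo member's reaction runs forwards and the 4-pyridyl member's backwards.

Between the gas phase and the conductor-like model of acetonitrile the shifts in reaction energy are +2.6 kcal/mol for the 4-pyridyl member, +2.5 kcal/mol for the bromo member; the difference reads -2.0 kcal/mol in the gas phase and -2.1 kcal/mol in the conductor-like model of acetonitrile and so changes by 0.1 kcal/mol.

Within the class (275 counted pairs from 256 reactions), this change of medium shifts a reaction energy by 1.8 kcal/mol and the difference within a pair by 0.5 kcal/mol, median sizes; in eight pairs out of ten the difference changes by at most 1.0 kcal/mol; for the 198 pairs that can be ranked in the gas phase, the ranking in the conductor-like model of acetonitrile is the same in 184, reversed in none and too close to call in 14; this pair is part of that count.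

For a pair of the class that was not counted, take the difference in the conductor-like model of acetonitrile to be its value in the gas phase: within 1.0 kcal/mol of that value eight times out of ten; of the 198 ranked pairs the ranking survives in 184; single reaction energies are shifted at least twice as much, 1.8 kcal/mol against 0.5 kcal/mol in the median; agreement between the two settings is counted; the accuracy of the continuum model is a separate matter.

This pair: a change of 0.1 kcal/mol in the difference, within the 1.0 kcal/mol that covers eight pairs in ten; the bromo member stays the lower member, in the gas phase and in the conductor-like model of acetonitrile.

How often such an estimate holds was counted on some computed cases of the class; for further cases it may hold less often.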